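`Brc1ccc[n:8]c1.Clc1ccc([C:1](=[O:2])[O:5][OH:6])cc1`

Bonds to account for, by label: N8-O6, H6-O2, O6-H6 and O6-O5, all in `Brc1ccc[n:8]c1.Clc1ccc([C:1](=[O:2])[O:5][OH:6])cc1>>Brc1ccc[n+:8]([O-:6])c1.Clc1ccc([C:1]([OH:2])=[O:5])cc1`. The step drawn here, read from left to right, is an oxidation of a pyridine at nitrogen to its N-oxide by a peracid. The left side holds two molecules. One is a six-membered pyridine ring with a bromine on one carbon; N8 is the ring nitrogen, uncharged as drawn, and a single ring carbon stands between N8 and the carbon bearing the bromine. The other is a peracid built on a benzene ring with a chlorine para to the ring carbon that holds C1. Its acid end reads as a chain: C1 is double-bonded to O2 and single-bonded to O5, O5 is bonded to O6, and O6 is bonded to H6. The right side also holds two molecules. The pyridine is now its N-oxide, with a formal plus charge on N8 and a formal minus charge on O6. The peracid is now a chlorobenzoic acid, a carboxylic acid with O6 gone from it. Two bonds form and two break, and O6 and H6 are the atoms that change partners. O6-O5 breaks and N8-O6 forms, which moves O6 from the peracid to the ring nitrogen. O6-H6 breaks and H6-O2 forms, which places the hydrogen on O2 and leaves O5 bare of one. At C1 the two oxygens trade roles as drawn: C1-O2 drops to a single bond and O5-C1 rises to a double bond. Energies, geometries and harmonic frequencies alike come from B3LYP-D3(BJ)/def2-SVP, gas phase; each reaction energy is the difference between the separate, relaxed molecules of the two sides: what the product side has, less what the reactant side has; throughout this class two molecules become two others. The correction of this step is +0.7 kcal/mol: its reaction energy is -25.5 kcal/mol in electronic energy and -24.8 kcal/mol with zero-point energy. The correction is a change in zero-point energy, the energy that every vibration keeps even at absolute zero: the product side's less the reactant side's. Over 2,071 computed steps of every class in which two molecules become two others (up to 23 non-hydrogen atoms), the median of the corrections is +1.2 kcal/mol and four in five fall between -0.2 kcal/mol and +1.8 kcal/mol; for a similar step of a class not counted here: add 1.2 kcal/mol to its electronic reaction energy; margin 1.4 kcal/mol. A step run backwards has the opposite correction, though, so that estimate holds only for steps like those counted. +0.6 kcal/mol is the median correction of 58 counted steps of this one class; four in five of them lie from +0.5 kcal/mol to +0.7 kcal/mol; this step's own correction lies at the upper end of that range. With the class known, add 0.6 kcal/mol to a further step's electronic reaction energy to get the one with zero-point energy, with a margin of 0.1 kcal/mol (how far that range reaches from its median); it is the correction's spread that the margin measures: how accurate the reaction energy is at this level is another matter. Here the rule by the count of molecules yields -24.3 kcal/mol and the calculation -24.8 kcal/mol: a gap of 0.5 kcal/mol, inside that rule's margin of 1.4 kcal/mol. By the class's rule the estimate is -25.5 kcal/mol plus 0.6 kcal/mol, or -24.9 kcal/mol: a gap of 0.1 kcal/mol to the computed -24.8 kcal/mol, inside that rule's margin of 0.1 kcal/mol; the nearer estimate is the class's.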